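`CC[C:8]#[N+:6][N-:9]C.CC/[CH:4]=[CH:5]/C>>CC[C:8]1=[N:6][N:9](C)[C@H:5](C)[C@H:4]1CC`

`CC[C:8]#[N+:6][N-:9]C.CO/[CH:4]=[CH:5]/C>>CC[C:8]1=[N:6][N:9](C)[C@H:5](C)[C@H:4]1OC`

The two reactions shown share their class: either one, taken from left to right as drawn, is a 1,3-dipolar cycloaddition of a nitrile imine to an alkene.

Same in both: the nitrile imine on the left, and the same labelled atoms at work. In that molecule C8 carries an ethyl chain and is triple-bonded to N6, N6 is positive and bonded to N9, and N9 is negative and carries a methyl group. Its partner on the left is an alkene with a C4-C5 double bond, a methyl group on C5 and one hydrogen on each of C4 and C5. The right-hand side is one molecule, a five-membered ring running C8, N6, N9, C5, C4, with no formal charges left. New on the right, in both members: C8-C4 forms and N9-C5 forms. C4-C5 drops to a single bond. C8-N6 is drawn triple on the left and double on the right. Nothing is cut in two: every pair of atoms bonded on the left is still bonded on the right. The one change between members is the group on C4. The ethyl member has an ethyl group there, the methoxy member a methoxy group, bonded through its oxygen. On both sides of each reaction that group sits right on C4, an atom whose bonds change: on the left on a carbon of the double bond, on the right on the ring carbon between C8 and C5.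

The four reaction energies are computed at B3LYP-D3(BJ)/def2-SVP for the gas phase; structures are not part of the comparison: reactants and products are those of B3LYP-D3(BJ)/def2-SVP, and so are the harmonic frequencies; right-hand side less left-hand side, taken between the separate, relaxed molecules of the two sides: that is either member's reaction energy; two reaction energies within 1.0 kcal/mol of each other are too close to call; otherwise the more negative one is named as the lower; in the zero-point-corrected energy each molecule's electronic energy is raised by the zero-point energy of its harmonic vibrations.

The reaction energies in electronic energy are -65.6 kcal/mol (the ethyl member) and -61.6 kcal/mol (the methoxy member), so that the ethyl member lies 4.0 kcal/mol lower.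

In the zero-point-corrected energy the reaction energy of the ethyl member is -60.4 kcal/mol and that of the methoxy member -57.3 kcal/mol: the ethyl member is lower in reaction energy by 3.1 kcal/mol.

On paper, the methoxy member's reaction forwards and the ethyl member's backwards add up to an exchange, whose energy is the methoxy member's reaction energy less the ethyl member's.

The shifts from electronic energy to the zero-point-corrected energy are +5.2 kcal/mol (the ethyl member) and +4.3 kcal/mol (the methoxy member); the difference was +4.0 kcal/mol and becomes +3.1 kcal/mol: a change of 0.9 kcal/mol.

Within the class (178 counted pairs from 213 reactions), the median shift of a reaction energy is 5.2 kcal/mol in size, the median change of a difference 0.3 kcal/mol; eight in ten differences change by 0.5 kcal/mol or less; ranking is possible in electronic energy for 123 pairs: in the zero-point-corrected energy the ranking comes out the same in 117, opposite in none, too close to call in 6; this pair is one of the pairs counted for the class.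

Given a further pair from this class, take the difference as it stands in electronic energy and use that value in the zero-point-corrected energy: eight pairs out of ten stay within 0.5 kcal/mol; of the 123 ranked pairs the ranking survives in 117; a difference changes by 0.3 kcal/mol in the median, a reaction energy on its own shifts by 5.2 kcal/mol: at least twice as much; whether the harmonic treatment is right in itself, these counts do not say.

Carried over unchanged, this pair's difference would be off by 0.9 kcal/mol, outside the 0.5 kcal/mol allowed; the ethyl member stays the lower member, in electronic energy and in the zero-point-corrected energy.

How often such an estimate holds was counted on some computed cases of the class; for further cases it may hold less often.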